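Start at the reactant end of the path, where every bond is as drawn on the left of this scheme: `Br[C:8]#[N+:7][O-:9].CCO[C:6](C)=[CH2:4]>>CCO[C@@:6]1(C)[O:9][N:7]=[C:8](Br)[CH2:4]1`.

The step drawn here, read from left to right, is a 1,3-dipolar cycloaddition of a nitrile oxide to an alkene.

Read the left side with a pencil. One molecule has C8 carrying the bromine and triple-bonded to N7, and N7 carrying O9, with a formal plus charge on N7 and a formal minus charge on O9. The other molecule is an alkene: its methylene end, C4, is double-bonded to C6, and C6 carries a methyl group and an ethoxy group.

Now the right side. C8 is bonded to C4 and O9 is bonded to C6, so a ring of five atoms appears: O9, N7, C8, C4 and C6. Two bonds form, then: C8-C4 and O9-C6. C4-C6 drops to a single bond. C8 and N7 are joined by a double bond on this side, where the left side has a triple bond, and the bromine stays on C8. The formal charges are gone. As a chemist planning this step, I can read all of that from the drawing. The energies and the sequence of the bond changes have to come from the calculation.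

The setting, unless another is named: electronic energy, B3LYP-D3(BJ)/def2-SVP, the gas phase, with a barrier measured from the complex of the two partners. By bond order is meant the Wiberg bond order in the IAO basis.

The atoms to watch are C8 and C4 in one pair, O9 and C6 in the other. Where does the transition state lie? The transition state is reached at 18% of the stretch of the path in which the bonds change. And how far have the bond changes come there? Judged by how far the bond changes have come at the transition state, 18% on average (under 40% early, over 60% late), the transition state is early; the per cent of the stretch says where it lies on the way, which is another measure.

At that spot, C8-C4 and O9-C6 are the two distances to read. 18% of the way along the stretch of the path in which the bonds change, the electronic energy at B3LYP-D3(BJ)/def2-SVP in the gas phase lies 9.2 kcal/mol above the complex of the two partners; C8-C4 measures 2.26 Å (bond order 0.25), O9-C6 measures 2.79 Å (0.10). For the climb to that top, the calculation gives a barrier that comes to 9.2 kcal/mol above the complex of the two partners, in electronic energy at B3LYP-D3(BJ)/def2-SVP in the gas phase. Next to it stands a barrier that comes to 13.1 kcal/mol above the complex of the two partners, in electronic energy at ωB97M-V/def2-TZVP//B3LYP-D3(BJ)/def2-SVP in the gas phase.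

Do the two new bonds change together or one after the other? Along the path C8-C4 changes before O9-C6. C8-C4 reaches half of its change at 32% of the stretch of the path in which the bonds change, and O9-C6 reaches half of its change at 65% of that stretch. The path has a single stage.

Now read C8-C4 and O9-C6 again. 50% of the way along the stretch of the path in which the bonds change, the electronic energy at B3LYP-D3(BJ)/def2-SVP in the gas phase lies 7.9 kcal/mol below the complex of the two partners; C8-C4 measures 1.69 Å (bond order 0.83), O9-C6 measures 2.46 Å (0.34).

The point at 50% of that stretch is not the path's end: its energy stands 41.5 kcal/mol above the minimum at the product end of the path. The calculation gives a reaction energy of -49.4 kcal/mol between the minima at the two ends of the path, in electronic energy at B3LYP-D3(BJ)/def2-SVP in the gas phase. On the same geometries the more reliable ωB97M-V/def2-TZVP gives this step a reaction energy of -59.4 kcal/mol.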